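`COC(=O)[C:6]1([C:9](=[O:7])[N-:8][N+:2](C)(C)C)CC1`

We have C6-N8 to make and both C6-C9 and N8-N2 to break in `COC(=O)[C:6]1([C:9](=[O:7])[N-:8][N+:2](C)(C)C)CC1>>COC(=O)[C:6]1([N:8]=[C:9]=[O:7])CC1.C[N:2](C)C`. As drawn, from left to right, this step is a Curtius-type rearrangement of an N-acyl aminimide, the carbon group passing from the acyl carbon to nitrogen as the tertiary amine leaves. The reactant carries a three-membered carbon ring. C6 is a member of that ring, and it also bears the methyl ester group and the acyl carbon C9. C9 is bonded to O7 and N8, N8 has a formal negative charge, and its neighbour N2 has a formal positive charge and three methyl groups. In the products C9-N8 rises to a double bond, and N2 is part of the neutral amine.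

Two questions go on the board. Does the amine leave ahead of the migrating carbon, or does everything happen in one event? And does C6 let go of C9 while it takes hold of N8?

The path runs in one stage. We start from C6-C9 at 1.52 Å at the reactant end of the path and N8-N2 at 1.46 Å. Our three bonds then stand at 1.93 Å for C6-N8 and 1.71 Å for C6-C9 and 2.20 Å for N8-N2 at the transition state.

How far has each bond come? Here the bond orders are of Wiberg's kind, in the IAO basis and the charges are IAO charges, at B3LYP-D3(BJ)/def2-SVP. N8-N2 stands at 74% of its change in bond order at the transition state. Of the two bonds at C6, C6-N8 stands at 35% of its change in bond order, and C6-C9 stands at 43% of its change in bond order. Along the path N8-N2 changes before C6-N8, and along the path C6-C9 lags behind N8-N2. Along the path C6-C9 and C6-N8 change together. On average the three forming and breaking bonds stand at 51% of their change in bond order at the transition state, and the saddle point is central.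

What of the bonds around C9? We read a C9-N8 bond order of 1.67 at the transition state and a C9-O7 bond order of 1.68.

How does charge shift across the two nitrogens on the way up? On N2 we have a charge of 0.17 e on N2 at the reactant end of the path, then a charge of -0.12 e on N2 at the transition state. N8 has a charge of -0.47 e on N8 at the reactant end of the path, then a charge of -0.31 e on N8 at the transition state.

Now for the energy. Here unless the sentence names something else, read every energy as electronic energy at ωB97M-V/def2-TZVP on geometries from B3LYP-D3(BJ)/def2-SVP in the gas phase and every barrier as measured from the minimum at the reactant end of the path. How high is the climb? The calculation gives a barrier that comes to 38.2 kcal/mol above the minimum at the reactant end of the path, in electronic energy at ωB97M-V/def2-TZVP//B3LYP-D3(BJ)/def2-SVP in the gas phase. And where does the step end? The path ends with a reaction energy that comes to -22.8 kcal/mol between the minima at the two ends of the path, in electronic energy at ωB97M-V/def2-TZVP//B3LYP-D3(BJ)/def2-SVP in the gas phase.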